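B: What does it cost to close this chain into a ring: `CC(C)C[C:7](/[CH:10]=[CH:1]\[CH:2]=[CH2:6])=[CH:9]/[CH:8]=[CH2:5]>>CC(C)C[C:7]1=[CH:10]/[CH:1]=[CH:2]\[CH2:6][CH2:5]/[CH:8]=[CH:9]\1`?

A: Start with the drawing. C6 and C5 are the two methylene ends, and C6-C5 is the one bond that forms. No bond breaks. Along the chain, C2-C1, C10-C7 and C9-C8 each rise to a double bond, while C6-C2, C1-C10, C7-C9 and C8-C5 each drop to a single bond. The product as drawn holds an eight-membered ring.

B: And the substituent?

A: The isobutyl group stands on C7, inside the chain. The ends C5 and C6 carry hydrogen alone.

B: What kind of step do we have, then?

A: As drawn, from left to right, this step is an 8 pi electrocyclic ring closure of an octatetraene. The barrier is counted from the lowest conformer of the tetraene; the reactant end of the computed path is a coiled form of the chain that lies above that conformer, so a height counted from that end is smaller and is not the barrier of the reaction.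

B: How close are C5 and C6 at the saddle point?

A: The optimised structure has a C6-C5 distance of 2.32 Å at the transition state, beside a C6-C5 distance of 1.53 Å at the product end of the path.

B: How much bond is there at that distance?

A: By bond order is meant the Wiberg bond order in the IAO basis, by charge the IAO charge, at B3LYP-D3(BJ)/def2-SVP. The same structure carries a C6-C5 bond order of 0.31 at the transition state. Put as progress, C6-C5 has covered 29% of the way to its product bond order.

B: What about the bonds along the chain?

A: Beside the closing ends the calculation has a C6-C2 bond order of 1.54 and a C8-C5 bond order of 1.54. One bond along from those stand a C2-C1 bond order of 1.34 and a C9-C8 bond order of 1.34.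

B: Does either end give up electrons to the other? What charges do they carry?

A: The ends carry -0.27 e on C6 at the reactant end of the path and -0.27 e on C5. Then come -0.24 e on C6 at the transition state and -0.25 e on C5.

B: Where between reactant and product does that place the saddle point?

A: The transition state is early.

B: Back to my question: how high is the climb?

A: What follows is electronic energy at B3LYP-D3(BJ)/def2-TZVP on geometries from B3LYP-D3(BJ)/def2-SVP in the gas phase, with each barrier counted from the reactant at its lowest located minimum, wherever nothing else is named. The closure costs a 13.0 kcal/mol barrier in electronic energy above the reactant at its lowest located minimum at B3LYP-D3(BJ)/def2-TZVP//B3LYP-D3(BJ)/def2-SVP in the gas phase.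

B: And where does the step end?

A: The eight-membered ring comes out with a reaction energy of -11.0 kcal/mol in electronic energy between the reactant and the product, each at its lowest located minimum at B3LYP-D3(BJ)/def2-TZVP//B3LYP-D3(BJ)/def2-SVP in the gas phase.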